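Question: which bonds change in the step `C/[C:2](=[N:4]/O)[C:6](=[O:1])[NH:5]C>>C[C:2]([N:4](O)[NH:5]C)=[C:6]=[O:1]`, and how large is its barrier? The reactant `C[NH:5][C:6](=[O:1])/[C:2](C)=[N:4]\O` carries a methyl group on C2 and a hydroxyl group on N4; C6 is the carbonyl carbon of a secondary amide with O1 as its oxygen, and the amide nitrogen N5 bears a methyl group and a hydrogen. A nitrogen-nitrogen bond forms, a carbon-nitrogen bond breaks, a carbon-carbon single bond becomes a double bond and a carbon-nitrogen double bond becomes a single bond: this pattern the step shares with the other members of its class, steps that start from one molecule, all from a public data set, all recomputed alike. In the steps of one class the same bonds change and the same ones share an atom; the members have at most 9 non-hydrogen atoms. The reactant is an oxime whose carbon, C2, stands directly on the amide carbonyl carbon. N5 is joined to C6, C6 to C2 and C2 to N4, a chain of four atoms with the two nitrogens at its ends. N5-N4 forms between those ends and N5-C6 breaks in the same step, which moves N5 from C6 to N4. C6-C2 rises to a double bond and C2-N4 drops to a single bond. At the saddle point N5, C6, C2 and N4 form a ring, and O1 lies outside it. The product `C[NH:5][N:4](O)[C:2](C)=[C:6]=[O:1]` is a ketene: C6 now bears just C2 and O1, C2 bears the methyl group and N4, and N4 bears the hydroxyl group, C2 and N5. Gas phase, electronic energies, barriers from the minimum at the reactant end of the path; the geometries come from B3LYP-D3(BJ)/def2-SVP. 81.1 kcal/mol at B3LYP/def2-SVP, 81.2 kcal/mol at B3LYP-D3(BJ)/def2-SVP: this step's barrier moves by +0.1 kcal/mol between the two. Among the 67 steps of its class computed alike the median move is -0.4 kcal/mol; between -1.0 kcal/mol and 0.0 kcal/mol lie eight of ten: this step lies over the upper end of that span. From B3LYP/def2-SVP to B3LYP-D3(BJ)/def2-SVP the class hardly moves in the median, by -0.4 kcal/mol; a next step of this class computed alike is best given the allowance: 0.6 kcal/mol around its barrier at B3LYP/def2-SVP with the median added, which held for eight of ten or more of the counted steps. If nothing is added, this step's barrier at B3LYP/def2-SVP is 0.1 kcal/mol off the one at B3LYP-D3(BJ)/def2-SVP; the sum with the median, 80.7 kcal/mol, is 0.5 kcal/mol off, within the allowance; for this one step adding the median widens the miss; that allowance is the span's longer side from the median: a step can lie beyond the end nearer the median and within the allowance. This step belongs to the 67 steps counted.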